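Bonds to break and make in `CC[C@@:9]1(c2ccccc2Cl)[CH2:2][C:3](=O)[O:1]1>>CC[C:9](c1ccccc1Cl)=[CH2:2].O=[C:3]=[O:1]`: C2-C3 and C9-O1 break, C2-C9 rises to a double bond, and O1-C3 rises to a double bond. As drawn, from left to right, this step is a loss of carbon dioxide from a beta-lactone ([2+2] cycloreversion to an alkene).

Reactant side, for my notes: `CC[C@@:9]1(c2ccccc2Cl)[CH2:2][C:3](=O)[O:1]1` holds a four-membered ring. Reading round that ring from the oxygen, O1 is bonded to C3 and to C9, and C2 is bonded to C3 and to C9. C3 is the carbonyl carbon of the lactone, and its other oxygen sits outside the ring, doubly bonded. C2 is a methylene, carrying two hydrogens. C9 carries an ethyl group and an aryl group, and it is drawn with a defined configuration. That aryl group is a benzene ring with chlorine on the carbon next to the one attached to C9.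

Product side: two separate molecules. One is the alkene `[CH2:2]=[C:9](CC)c1ccccc1Cl`, with C2 as a terminal methylene end and C9 as the other end of the double bond. C9 has three neighbours here and carries no stereo mark. The other is carbon dioxide, `O=[C:3]=[O:1]`, where C3 is doubly bonded to O1 and to the old carbonyl oxygen. No atom pair that was unbonded in the reactant ends up bonded.

The comparison is of electronic energies in the gas phase; both levels are run on one set of geometries, from B3LYP-D3(BJ)/def2-SVP; by reaction energy is meant the difference between the separate, relaxed molecules of the two sides. This step's reaction energy reads -5.0 kcal/mol at B3LYP-D3(BJ)/def2-SVP and -4.7 kcal/mol at ωB97M-V/def2-TZVP, a shift of +0.3 kcal/mol. For this class (172 counted steps), the shift has its median at +1.2 kcal/mol; +0.3 kcal/mol to +1.7 kcal/mol holds eight of ten; this step is among those counted and lies at the lower end of that span. For a further step in this class, its reaction energy at B3LYP-D3(BJ)/def2-SVP plus 1.2 kcal/mol stands for the one at ωB97M-V/def2-TZVP, give or take 0.9 kcal/mol, as far as that span reaches from the median; the margin tells how well the one level can stand in for the other in this class, not how accurate either is. For this step the rule yields -5.0 kcal/mol plus 1.2 kcal/mol, that is -3.8 kcal/mol; the calculation at ωB97M-V/def2-TZVP has -4.7 kcal/mol; the difference, 0.9 kcal/mol, is inside the margin.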